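In `C/[N+:1]([O-:6])=[CH:5]/c1cccs1.N#CC[C:4]#[CH:8]>>C[N:1]1[O:6][C:4](CC#N)=[CH:8][C@H:5]1c1cccs1`, two bonds have to form, C5-C8 and O6-C4, and no bond is drawn as breaking. C5-N1 drops to a single bond, and C8-C4 drops to a double bond. As drawn, from left to right, this step is a 1,3-dipolar cycloaddition of a nitrone to an alkyne. The nitrone supplies C5, N1 and O6: C5 carries hydrogen and the thiophene ring, N1 carries a methyl group and a formal positive charge, and O6 carries a formal negative charge. The alkyne supplies C4 and C8: C4 carries the cyanomethyl group and C8 carries hydrogen. In the product, N1, O6, C4, C8 and C5 make up a ring of five atoms, with a double bond between C4 and C8 and a stereocentre at C5, and the formal charges are gone.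

The saddle point of this step and the minima on both sides were optimised at B3LYP-D3(BJ)/def2-SVP. At that saddle point the reacting atoms form a ring of five atoms. Every other level below is a single point on those geometries. How high is the barrier at the level of the geometry? What reaction energy stands beside it? And how far do both numbers differ when the energy is taken at another level, with the geometries left as they are? What follows is electronic energy at B3LYP-D3(BJ)/def2-SVP in the gas phase, with each barrier counted from the complex of the two partners, wherever nothing else is named. The step has to pass a 22.2 kcal/mol barrier above the complex of the two partners, in electronic energy at B3LYP-D3(BJ)/def2-SVP in the gas phase. Across the whole step, the energy balance is a -30.2 kcal/mol reaction energy between the minima at the two ends of the path, in electronic energy at B3LYP-D3(BJ)/def2-SVP in the gas phase.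

Now the single points, taken in the order of their names: three levels share one functional and differ in basis set, and a fourth brings in another functional with the basis set of the geometry. The series opens with a 21.6 kcal/mol barrier above the complex of the two partners, in electronic energy at M06-2X/6-31G(d)//B3LYP-D3(BJ)/def2-SVP in the gas phase. For the whole step, the same single points give a -38.8 kcal/mol reaction energy between the minima at the two ends of the path, in electronic energy at M06-2X/6-31G(d)//B3LYP-D3(BJ)/def2-SVP in the gas phase. What does this level change for the barrier? Going from B3LYP-D3(BJ)/def2-SVP to M06-2X/6-31G(d)//B3LYP-D3(BJ)/def2-SVP, in electronic energy in the gas phase, moves the barrier, counted from the complex of the two partners, by 0.6 kcal/mol: the two values count as about the same.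

The next basis set in the series brings a 23.9 kcal/mol barrier above the complex of the two partners, in electronic energy at M06-2X/6-311+G(d,p)//B3LYP-D3(BJ)/def2-SVP in the gas phase. The step as a whole comes to a -33.8 kcal/mol reaction energy between the minima at the two ends of the path, in electronic energy at M06-2X/6-311+G(d,p)//B3LYP-D3(BJ)/def2-SVP in the gas phase. For the barrier, going from B3LYP-D3(BJ)/def2-SVP to M06-2X/6-311+G(d,p)//B3LYP-D3(BJ)/def2-SVP, in electronic energy in the gas phase, raises the barrier, counted from the complex of the two partners, by 1.7 kcal/mol.

The last basis set of the series gives a 24.8 kcal/mol barrier above the complex of the two partners, in electronic energy at M06-2X/def2-TZVP//B3LYP-D3(BJ)/def2-SVP in the gas phase. Over the whole step, the figure is a -33.3 kcal/mol reaction energy between the minima at the two ends of the path, in electronic energy at M06-2X/def2-TZVP//B3LYP-D3(BJ)/def2-SVP in the gas phase. For the barrier again, going from B3LYP-D3(BJ)/def2-SVP to M06-2X/def2-TZVP//B3LYP-D3(BJ)/def2-SVP, in electronic energy in the gas phase, raises the barrier, counted from the complex of the two partners, by 2.6 kcal/mol.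

The other functional remains. Here the calculation gives a 19.8 kcal/mol barrier above the complex of the two partners, in electronic energy at PBE0-D3(BJ)/def2-SVP//B3LYP-D3(BJ)/def2-SVP in the gas phase. The step as a whole stands at a -38.4 kcal/mol reaction energy between the minima at the two ends of the path, in electronic energy at PBE0-D3(BJ)/def2-SVP//B3LYP-D3(BJ)/def2-SVP in the gas phase. For the barrier, finally, going from B3LYP-D3(BJ)/def2-SVP to PBE0-D3(BJ)/def2-SVP//B3LYP-D3(BJ)/def2-SVP, in electronic energy in the gas phase, lowers the barrier, counted from the complex of the two partners, by 2.4 kcal/mol.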